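Take the step as drawn, `Clc1cccc(C[C:9]#[CH:5])c1.C[S:1][OH:8]>>C[S@@:1](/[CH:5]=[CH:9]/Cc1cccc(Cl)c1)=[O:8]`, and look at what sits on the reacting atoms. What do you have on the left? Two molecules. One of them, `[CH:5]#[C:9]Cc1cccc(Cl)c1`, is a terminal alkyne: C5 is its end carbon and carries a hydrogen of its own. Its neighbour C9 bears a methylene group, and that group links to a benzene ring with a chlorine in the meta position. The other molecule, `C[S:1][OH:8]`, has a methyl group on its sulfur, S1. Its oxygen, O8, carries H8.

The step drawn here, read from left to right, is a syn addition of a sulfenic acid to an alkyne over five centres, giving the vinyl sulfoxide.

And on the right? One molecule, `C[S@:1](=[O:8])/[CH:5]=[CH:9]/Cc1cccc(Cl)c1`. Which bonds are new there? Two: C5-S1 joins the end carbon of the alkyne to sulfur, and C9-H8 puts the former oxygen hydrogen on the inner carbon. Which bond is gone? O8-H8, and O8 ends up bearing no hydrogen. C9-C5 is drawn as a triple bond on the left and as a double bond on the right. The sulfur-oxygen link is drawn single on the left and double on the right. Across the new double bond, S1 on C5 and the methylene group on C9 stand trans as drawn. S1 is drawn with a defined configuration in the product.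

The geometries, the harmonic frequencies and the energies all come from one level, B3LYP-D3(BJ)/def2-SVP in the gas phase; throughout this class two molecules become one; both reaction energies are taken between the separate, relaxed molecules of the two sides, the reactant side's energy being taken off the product side's. For this step the calculation gives a reaction energy of -27.5 kcal/mol in electronic energy and of -24.7 kcal/mol with zero-point energy: its correction is +2.8 kcal/mol. Joining two molecules into one turns part of their free motion into vibrations; each vibration holds zero-point energy even at absolute zero, and the product side carries more of that energy. Leaving the class aside and counting all 22,029 computed steps in which two molecules become one, none larger than 28 non-hydrogen atoms, the corrections centre on a median of +4.5 kcal/mol, with four in five between +3.4 kcal/mol and +5.6 kcal/mol; without a class to go by, the estimate is the electronic reaction energy plus 4.5 kcal/mol, give or take 1.1 kcal/mol. That count is mostly of cycloadditions, though, and a whole class of any kind can lie outside its margin. In this one class 289 steps are counted: median correction +2.9 kcal/mol, four fifths of them between +2.7 kcal/mol and +3.1 kcal/mol; this step's own correction lies inside that range. Knowing the class sharpens the estimate: add 2.9 kcal/mol to the electronic reaction energy of a further step to reach the one with zero-point energy, margin 0.2 kcal/mol, as far as that range reaches from the median; it is the correction's spread that the margin measures: how accurate the reaction energy is at this level is another matter. On this step, by the count of molecules alone, -27.5 kcal/mol plus 4.5 kcal/mol gives -23.0 kcal/mol, 1.7 kcal/mol from the computed -24.7 kcal/mol: outside the count's margin of 1.1 kcal/mol. With the class known, -27.5 kcal/mol plus 2.9 kcal/mol comes to -24.6 kcal/mol, which leaves 0.1 kcal/mol to the computed -24.7 kcal/mol, inside the class's margin of 0.2 kcal/mol; of the two the class's rule lands nearer.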